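The molecule holds a pyrimidine, a piperidine and an indoline, joined in that order by a single bond and then by an open chain. `C(c1c[n:6][c:4](nc1)[N:8]1[CH2:3][CH2:5][CH:2]([CH2:7][CH2:9]1)[C@H:1](COC(N1c2ccc(S(C)(=O)=O)cc2CC1)=O)C)C` The pyrimidine carbon C4 is bonded directly to the piperidine nitrogen N8, and an ethyl group sits on the pyrimidine carbon opposite C4. Within the piperidine, C3 and C9 flank N8, while C5 and C7 flank C2. At C2 the ring carries C1, a branched carbon with a methyl group, and from C1 a methylene group and a carbamate lead to the indoline nitrogen. A methylsulfonyl group sits on the benzene ring of the indoline. The atoms that move are C9-C7-C2-C5-C3-N8, the whole ring around N8. No bond forms or breaks: this is a piperidine ring moving out of its chair. In the chair, C1 on C2 is equatorial. OrbMol v2 (a neural network potential) provided the coordinates and energies.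

The forecaster started from the familiar picture of cyclohexane, with its barrier and its twist-boat energy, and then adjusted for the substituents. The electron-poor pyrimidine was taken to draw the lone pair of N8 into its ring, leaving N8 nearly planar, which was thought to flatten the chair around that atom and ease the torsional strain about the bonds to C3 and C9, where fewer eclipsing hydrogens are present than at a ring carbon. Both the barrier and the twist-boat energy were therefore expected to fall somewhat. The aryl plane was judged to stay in line with the bonds of N8, keeping the conjugation at a small cost from the hydrogens on C3 and C9 brushing N6 and its partner. At C2, the branched substituent was expected to pass to a pseudo-equatorial site in the twist-boat, avoiding flagpole contacts, while its branching added some gauche strain with C5 and C7 near the top and offset part of the relief at nitrogen. The carbamate and the indoline bearing the sulfonyl group were treated as spectators unless the tail folded. The forecaster therefore committed to a barrier a little below the carbocyclic value and a twist-boat lying somewhat nearer the chair than in the carbocycle.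

The calculation followed the ring from its starting form. A chair stands at the start and a twist-boat at the end. The geometry of the ring and of N8 can be traced along this path. At the top the ring's puckering amplitude comes to 0.61 Å; it is 0.56 Å in the chair and 0.76 Å in the twist-boat. In the chair the angle sum at N8 is about 355°, at the top 360°, in the twist-boat about 360°. At the top the tilt about C4-N8, counted from flat, comes to about 0°. Barriers start from the starting form, as gas-phase electronic energy. The path from the chair crosses a saddle point 6.3 kcal/mol above the start. The path started from a single starting conformer. The second minimum sits 3.5 kcal/mol above the first. The twist-boat then faces a barrier of 2.8 kcal/mol for the way back. The potential imitates ωB97M-V with def2-TZVPD. The guess of 9.8 kcal/mol for the barrier turned out 3.5 kcal/mol too high. The forecast of 4.6 kcal/mol for the end minus the start came out 1.1 kcal/mol too high. The other chair lies beyond this step and was not computed.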